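In `COC(=O)CC(C)(C)[CH:9]=[O+:5][BH3-:8]>>COC(=O)CC(C)(C)[CH2:9][O:5][BH2:8]`, the reacting carbon C9 carries one hydrogen and is bonded to a carbon that bears two methyl groups and a methylene group, and that methylene group leads on to a methyl ester. As drawn, from left to right, this step is a hydride shift from boron to carbon in the Lewis adduct of a borane and a carbonyl compound. The carbonyl part of the reactant is an aldehyde whose oxygen, O5, is bonded to B8, a boron with three hydrogens, H8 among them. As drawn, O5 has a double bond to C9 and a positive formal charge, and B8 has a negative formal charge. H8 passes from B8 to C9: H8-C9 forms and B8-H8 breaks. C9-O5 drops to a single bond. In the product, C9 carries two hydrogens and is bonded to O5, and B8 carries two hydrogens and is bonded to O5. Neither O5 nor B8 has a formal charge in the product, which is drawn as `BOCC(C)(C)CC(=O)OC`. As its zero a barrier has the reactant at its lowest located minimum; all barriers rest on electronic energies from B3LYP-D3(BJ)/def2-SVP; nothing was optimised in a solvent model: the gas-phase geometries are kept, and the energy in such a model is computed on them as they are. This step's barrier stands at 16.4 kcal/mol in the gas phase and at 18.3 kcal/mol in a conductor-like polarizable continuum model of toluene: the change of medium shifts the barrier by +1.9 kcal/mol. Among the steps counted for the class, 257 in all, the barrier shifts by a median of +1.5 kcal/mol, in eight of ten steps by +1.1 kcal/mol to +1.9 kcal/mol; this step belongs to those counted and lies at the upper edge of that span. If a further step of this class is in question, add 1.5 kcal/mol to its barrier in the gas phase to estimate the one in the conductor-like model of toluene, in most cases within 0.4 kcal/mol (so far does the span reach from its median); the margin is as wide as the shift scatters in the class and says nothing of a model's accuracy. For the step at hand, 16.4 kcal/mol plus 1.5 kcal/mol gives 17.9 kcal/mol, beside 18.3 kcal/mol computed in the conductor-like model of toluene; the gap, 0.4 kcal/mol, lies inside the margin; had nothing been added, 1.9 kcal/mol would lie between the two.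

How often such an estimate holds was counted on some computed cases of the class; for further cases it may hold less often.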